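Let us put the structures up and take our time over them. The reaction as drawn is `C[C@@:6]1(c2ccc([N+](=O)[O-])cc2)[CH2:5][CH:9]=[N:8]1>>C/[C:6](c1ccc([N+](=O)[O-])cc1)=[N:8]/[CH:9]=[CH2:5]`. On the left stands a four-membered ring with one nitrogen in it. C6 carries a methyl group and a para-nitrophenyl ring, and it is joined to C5 and to N8 as well. It is a stereocentre. The nitro group sits para to the bond that links the aromatic ring to C6. C5 is a methylene group, with C6 on one side and C9 on the other. C9 bears one hydrogen and a double bond to N8, and N8 carries no hydrogen at all.

The step drawn here, read from left to right, is a four-electron ring opening of a 1-azetine.

As drawn, C5-C6 breaks. C5-C9 rises to a double bond, N8-C6 rises to a double bond, and C9-N8 drops to a single bond. Reading the right-hand side atom by atom, we get an open chain C5, C9, N8, C6, with a double bond at each end of it and a single bond in the middle. C5 is now a terminal methylene group, and it keeps both of its hydrogens, as C9 keeps its own. C6 still carries the methyl group and the para-nitrophenyl ring; it has three neighbours on this side, and the stereocentre is gone.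

We need two conventions for the walk along the path. Unless something else is named, an energy here is an electronic energy at B3LYP-D3(BJ)/def2-SVP in the gas phase, and a barrier is counted from the minimum at the reactant end of the path. Charges are IAO charges and bond orders are Wiberg bond orders in the IAO basis.

The bond to watch on the way is C5-C6. Where does the transition state lie? The transition state comes at 48% of the stretch of the path in which the bonds change. At that spot we read C5-C6. 48% into the stretch of the path in which the bonds change, the electronic energy at B3LYP-D3(BJ)/def2-SVP in the gas phase stands at 32.5 kcal/mol above the minimum at the reactant end of the path; C5-C6 is 2.17 Å long (bond order 0.50).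

How high is the barrier? The calculation gives a barrier in electronic energy above the minimum at the reactant end of the path at B3LYP-D3(BJ)/def2-SVP in the gas phase that comes to 32.5 kcal/mol. Beside it stands a barrier in electronic energy above the minimum at the reactant end of the path at ωB97M-V/def2-TZVP//B3LYP-D3(BJ)/def2-SVP in the gas phase that comes to 37.5 kcal/mol.

How far has the bond change come at the transition state? Judged by how far the bond change has come at the transition state, 50% (under 40% early, over 60% late), the transition state is central; the per cent of the stretch says where it lies on the way, which is another measure. And where does C5-C6 reach half of its change? C5-C6 reaches half of its change at 48% of the stretch of the path in which the bonds change.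

We stay with C5-C6 and read it once more on the other side of the saddle point. 95% into the stretch of the path in which the bonds change, the electronic energy at B3LYP-D3(BJ)/def2-SVP in the gas phase stands at 16.2 kcal/mol above the minimum at the reactant end of the path; C5-C6 is 2.55 Å long (bond order 0.11). At 95% of that stretch the path is not yet at its end: the energy there lies 23.2 kcal/mol above the minimum at the product end of the path. The step has a reaction energy of -7.0 kcal/mol in electronic energy between the minima at the two ends of the path at B3LYP-D3(BJ)/def2-SVP in the gas phase.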